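`N[C:5](O)=[O:3].C=[C:8]=[O:4]`

Student: How much does the barrier for this ring closure depend on the level at which I quote it?

Tutor: Begin with the ring of four atoms in which the bonds change at the saddle point: C5, O3, C8 and O4. In `N[C:5](O)=[O:3]` the carbon C5 carries an amino group, a hydroxyl group and the doubly bonded oxygen O3. In `C=[C:8]=[O:4]` the carbon C8 sits between a methylene end and the oxygen O4. Two new bonds are needed to reach `C=[C:8]1[O:4][C:5](N)(O)[O:3]1`. C5-O4 forms, and O3-C8 forms. C5-O3 drops to a single bond, and C8-O4 drops to a single bond as well. The methylene end stays doubly bonded to C8 throughout, and the amino and hydroxyl groups stay on C5.

Now to your question, which splits into several. How high is the climb at the level where the structures were optimised? What do the other two levels give on those same structures? Which way does each number move? A convention comes before any energy: the level is B3LYP-D3(BJ)/def2-SVP in the gas phase and the energies are given in electronic energy, unless something else is named; a barrier is counted from the separated molecules.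

For the barriers themselves, with the saddle point and the minima on both sides kept as optimised at B3LYP-D3(BJ)/def2-SVP, the barrier in electronic energy above the separated molecules in the gas phase comes to 29.1 kcal/mol at B3LYP-D3(BJ)/def2-SVP, 32.5 kcal/mol at B3LYP/def2-SVP and 32.4 kcal/mol at M06-2X/def2-TZVP.

Next come the differences, in the same order of levels. The two levels that share a name apart from the dispersion term are taken up at the start: at B3LYP-D3(BJ)/def2-SVP, in electronic energy, the D3(BJ) dispersion term lowers the barrier, counted from the separated molecules, by 3.4 kcal/mol. For the remaining level the calculation says that going from B3LYP-D3(BJ)/def2-SVP to M06-2X/def2-TZVP//B3LYP-D3(BJ)/def2-SVP, in electronic energy in the gas phase, raises the barrier, counted from the separated molecules, by 3.3 kcal/mol.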